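`OC(O)[OH:4].C=[CH:9][CH:5]=O`

Four bonds change in this step: O4-H4 breaks, C5-C9 breaks, O4-C5 forms and H4-C9 forms. The reactants are `OC(O)[OH:4]`, a carbon atom carrying three hydroxyl groups, and `C=[CH:9][CH:5]=O`, in which the formyl carbon C5 is attached to the vinyl carbon C9. As drawn, O4 gives up its hydrogen and takes the formyl group, while C9 gives up the formyl group and takes the hydrogen. The products are the formate ester `O=COC(O)O` and ethene, `C=C`. The whole exchange reads `OC(O)[OH:4].C=[CH:9][CH:5]=O>>O=[CH:5][O:4]C(O)O.C=[CH2:9]`.

At the saddle point the reacting atoms H4, O4, C5 and C9 form a ring of four atoms. The saddle point and the minima on both sides of it were optimised at B3LYP-D3(BJ)/def2-SVP in the gas phase. Every other level discussed below is a single-point evaluation on those structures.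

Two questions are open for a reader of such a case. How high is the barrier of this four-atom exchange at the level that supplied the structures? And by how much does the number differ when the energy is evaluated again at each of the two other levels?

A convention is needed at this point: what follows is electronic energy at B3LYP-D3(BJ)/def2-SVP in the gas phase wherever nothing else is named, with each barrier counted from the separated molecules. For the step as optimised, the calculation gives a barrier in electronic energy above the separated molecules at B3LYP-D3(BJ)/def2-SVP in the gas phase that comes to 55.2 kcal/mol. The energy balance between the two sides is a -9.9 kcal/mol reaction energy in electronic energy between the separate, relaxed molecules of the two sides at B3LYP-D3(BJ)/def2-SVP in the gas phase.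

The same hybrid description without its pairwise correction term comes next. On the retained structures it yields a barrier in electronic energy above the separated molecules at B3LYP/def2-SVP//B3LYP-D3(BJ)/def2-SVP in the gas phase that comes to 59.8 kcal/mol. Stated as a difference, going from B3LYP-D3(BJ)/def2-SVP to B3LYP/def2-SVP//B3LYP-D3(BJ)/def2-SVP, in electronic energy in the gas phase, raises the barrier, counted from the separated molecules, by 4.6 kcal/mol. Its balance for the exchange is a -9.2 kcal/mol reaction energy in electronic energy between the separate, relaxed molecules of the two sides at B3LYP/def2-SVP//B3LYP-D3(BJ)/def2-SVP in the gas phase.

The third level differs from the geometry's own level in both its density functional and its basis set. Here the computed result is a barrier in electronic energy above the separated molecules at ωB97M-V/def2-TZVP//B3LYP-D3(BJ)/def2-SVP in the gas phase that comes to 63.4 kcal/mol. The corresponding balance is a -7.6 kcal/mol reaction energy in electronic energy between the separate, relaxed molecules of the two sides at ωB97M-V/def2-TZVP//B3LYP-D3(BJ)/def2-SVP in the gas phase. What is shown concerns these three levels and this single saddle point only, and for the third of them going from B3LYP-D3(BJ)/def2-SVP to ωB97M-V/def2-TZVP//B3LYP-D3(BJ)/def2-SVP, in electronic energy in the gas phase, raises the barrier, counted from the separated molecules, by 8.1 kcal/mol.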